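The structures already say which groups stand on or next to the reacting atoms. On the diene side, `[CH2:1]=[CH:6][C:3](=[CH2:8])C` bears a methyl group on C3, the internal carbon bonded to both C6 and C8, while C1 and C8 are the two terminal methylene carbons. This partner is the same in all four members. On the aldehyde side, `[O:4]=[CH:7]Cc1ccc(Br)cc1` presents the carbonyl group, in which C7 is double-bonded to O4 and carries one hydrogen and a methylene. That methylene holds the group that varies.

The whole reaction, drawn for the 4-bromophenyl member, is `C[C:3]([CH:6]=[CH2:1])=[CH2:8].Brc1ccc(C[CH:7]=[O:4])cc1>>C[C:3]1=[CH:6][CH2:1][C@H:7](Cc2ccc(Br)cc2)[O:4][CH2:8]1`. Two bonds form, C1-C7 and C8-O4, and they close a ring of six atoms. The ring runs through C3, C6, C1, C7, O4 and C8, as the product `C[C:3]1=[CH:6][CH2:1][C@H:7](Cc2ccc(Br)cc2)[O:4][CH2:8]1` shows. C7-O4 drops to a single bond, C1-C6 drops to a single bond and C3-C8 drops to a single bond, while C6-C3 rises to a double bond. In the product the carbon bearing the methyl group, C3, is bonded to C8, which carries O4, and C7 is bonded to C1.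

The members differ only beyond the methylene on C7, one atom removed from the reacting atoms. Three of them form one group, with an aryl ring attached to that methylene. In the pentafluorophenyl member, `O=CCc1c(F)c(F)c(F)c(F)c1F`, all five remaining ring positions bear fluorine. In the 3,5-difluorophenyl member, `O=CCc1cc(F)cc(F)c1`, two fluorines stand on the ring, each two carbons along from the point of attachment. In the 4-bromophenyl member a single bromine stands opposite that point. The fluoro member, `O=CCF`, stands apart as drawn: it has no ring, and a fluorine is bonded directly to the methylene.

From the structures alone, one would expect the methyl group to make the diene electron-rich. The forecaster reasoned that the barrier would then fall as the empty orbital of the carbonyl group dropped in energy. It expected the ranking to depend mainly on how strongly each group pulled electron density out of the carbonyl carbon. The forecaster judged that fluorine on the carbon next to C7 would exert the strongest pull and would give the lowest barrier. The forecaster argued that the methylene between ring and carbonyl would damp the pull of an aryl ring, and it expected all three aryl members to lie above the fluoro member. The forecaster thought that the order among them would follow how electron-poor each ring was. The pentafluorophenyl member should come next, the 3,5-difluorophenyl member should come third, and the 4-bromophenyl member should have the highest barrier.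

The setting, unless another is named: electronic energy, ωB97M-V/def2-TZVP//B3LYP-D3(BJ)/def2-SVP, the gas phase, with a barrier measured from the separated molecules. The members are compared by their exo transition states, and the endo ones are left out. The blind forecast that the barriers would rise in the order the fluoro member, the pentafluorophenyl member, the 3,5-difluorophenyl member and the 4-bromophenyl member does not hold: in rising order of the barrier in electronic energy above the separated molecules at ωB97M-V/def2-TZVP//B3LYP-D3(BJ)/def2-SVP in the gas phase: the fluoro member, 25.4 kcal/mol, and the 3,5-difluorophenyl member, 25.7 kcal/mol, and the 4-bromophenyl member, 25.8 kcal/mol, about the same; the pentafluorophenyl member, 27.8 kcal/mol. The four barriers span a range of 2.4 kcal/mol between the lowest and the highest value of the barrier in electronic energy above the separated molecules at ωB97M-V/def2-TZVP//B3LYP-D3(BJ)/def2-SVP in the gas phase in the series.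

Which other quantity moves from member to member? The energy of the overall reaction is the plainest one to ask about. For the overall reaction, in rising order of the reaction energy in electronic energy between the separate, relaxed molecules of the two sides at ωB97M-V/def2-TZVP//B3LYP-D3(BJ)/def2-SVP in the gas phase: the fluoro member, -30.4 kcal/mol, and the 3,5-difluorophenyl member, -30.0 kcal/mol, and the pentafluorophenyl member, -29.8 kcal/mol, and the 4-bromophenyl member, -29.4 kcal/mol, about the same.

Attention then passes to the transition states themselves. By bond order is meant the Wiberg bond order in the IAO basis, at B3LYP-D3(BJ)/def2-SVP. How far have the forming bonds come in each of the four structures? The two forming bonds have made 39% of their change in bond order on average at the transition state of the pentafluorophenyl member, and the two forming bonds have made 40% of their change in bond order on average at the transition state of the fluoro member. The two forming bonds have made 41% of their change in bond order on average at the transition state of the 3,5-difluorophenyl member, and the two forming bonds have made 41% of their change in bond order on average at the transition state of the 4-bromophenyl member. On the position of these saddle points, the transition state of the pentafluorophenyl member is early, and the transition state of the fluoro member is early. Of the other pair, the transition state of the 3,5-difluorophenyl member is central, and the transition state of the 4-bromophenyl member is central.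

Taken bond by bond, C1-C7 has covered 44% of the way to its product bond order at the transition state of the pentafluorophenyl member, and C8-O4 has covered 34% of the way to its product bond order. Alongside that pair stands a second one: C1-C7 has covered 47% of the way to its product bond order at the transition state of the 4-bromophenyl member, and C8-O4 has covered 35% of the way to its product bond order.

The geometries add a length for the forming carbon-oxygen bond. The optimised structures have a C8-O4 distance of 2.06 Å and a C8-O4 distance of 2.06 Å at the transition state of the pentafluorophenyl member. Beside these stand a C8-O4 distance of 2.07 Å at the transition state of the 3,5-difluorophenyl member and a C8-O4 distance of 2.08 Å at the transition state of the fluoro member.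

How evenly do the forming bonds change? The computed structures carry a synchronicity of 0.85 at the transition state of the 3,5-difluorophenyl member and a synchronicity of 0.86 at the transition state of the 4-bromophenyl member. The remaining two show a synchronicity of 0.86 at the transition state of the fluoro member and a synchronicity of 0.87 at the transition state of the pentafluorophenyl member.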